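`C[N-:8][N+:5]#[C:6]C(F)(F)F.COC(=O)O[CH:7]=[C:4](C)C`

Five reacting atoms, N8, N5, C6, C7 and C4, form the ring at the saddle point of this step, and before any number is trusted the structures have to be read: `C[N-:8][N+:5]#[C:6]C(F)(F)F.COC(=O)O[CH:7]=[C:4](C)C>>COC(=O)O[C@H:7]1[C:6](C(F)(F)F)=[N:5][N:8](C)[C:4]1(C)C`. What must be known about them? On the left, N8 bears a methyl group and a formal negative charge, and N5 bears a formal positive charge and a triple bond to C6, which holds a trifluoromethyl group. In the other molecule, C7 carries one hydrogen and the oxygen of a methyl carbonate group, and a double bond joins it to C4, which holds two methyl groups. Two bonds form: C6-C7 and N8-C4. C7-C4 drops to a single bond. C6-N5 is drawn triple on the left and double on the right.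

The step drawn here, read from left to right, is a 1,3-dipolar cycloaddition of a nitrile imine to an alkene.

Where were these structures found? The saddle point and the minima on both sides were optimised at B3LYP-D3(BJ)/def2-SVP, and every other level named below is a single point on those geometries. Three questions stay open. How high is the barrier at the geometry's own level? What do other levels give for this same saddle point? How far does each stand from the value at the geometry's own level? Before an answer can be weighed, its terms have to be fixed: energies are given in electronic energy at B3LYP-D3(BJ)/def2-SVP in the gas phase and a barrier is counted from the separated molecules, unless something else is named.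

Now the height. For the optimised saddle point the calculation gives a barrier of 2.7 kcal/mol in electronic energy above the separated molecules at B3LYP-D3(BJ)/def2-SVP in the gas phase. What becomes of that number with another basis set? One single point yields a barrier of 2.0 kcal/mol in electronic energy above the separated molecules at B3LYP-D3(BJ)/6-31G(d)//B3LYP-D3(BJ)/def2-SVP in the gas phase. And with a further basis set? The answer is a barrier of 7.3 kcal/mol in electronic energy above the separated molecules at B3LYP-D3(BJ)/def2-TZVP//B3LYP-D3(BJ)/def2-SVP in the gas phase. A sceptic still wants a second functional on that basis set, and there the calculation arrives at a barrier of 10.5 kcal/mol in electronic energy above the separated molecules at ωB97X-D/def2-TZVP//B3LYP-D3(BJ)/def2-SVP in the gas phase.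

The other end of the path needs the same check. What separates the two sides? The geometry's own level puts the step at a reaction energy of -68.7 kcal/mol in electronic energy between the separate, relaxed molecules of the two sides at B3LYP-D3(BJ)/def2-SVP in the gas phase. The single point with the other basis set named above brings a reaction energy of -68.4 kcal/mol in electronic energy between the separate, relaxed molecules of the two sides at B3LYP-D3(BJ)/6-31G(d)//B3LYP-D3(BJ)/def2-SVP in the gas phase. The next one stands at a reaction energy of -60.0 kcal/mol in electronic energy between the separate, relaxed molecules of the two sides at B3LYP-D3(BJ)/def2-TZVP//B3LYP-D3(BJ)/def2-SVP in the gas phase. The remaining level comes to a reaction energy of -69.5 kcal/mol in electronic energy between the separate, relaxed molecules of the two sides at ωB97X-D/def2-TZVP//B3LYP-D3(BJ)/def2-SVP in the gas phase.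

That leaves the third question, how far each barrier stands from the reference, taken in the same order. For the basis set tried at the start, with B3LYP-D3(BJ)/def2-SVP as the reference, B3LYP-D3(BJ)/6-31G(d)//B3LYP-D3(BJ)/def2-SVP moves the barrier, counted from the separated molecules, by no more than 0.7 kcal/mol, in electronic energy in the gas phase: the two values count as about the same. Turning to the next basis set, with B3LYP-D3(BJ)/def2-SVP as the reference, B3LYP-D3(BJ)/def2-TZVP//B3LYP-D3(BJ)/def2-SVP gives a barrier, counted from the separated molecules, that is 4.6 kcal/mol higher, in electronic energy in the gas phase. And for the second functional, with B3LYP-D3(BJ)/def2-SVP as the reference, ωB97X-D/def2-TZVP//B3LYP-D3(BJ)/def2-SVP gives a barrier, counted from the separated molecules, that is 7.8 kcal/mol higher, in electronic energy in the gas phase.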